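Look at the groups on the reacting atoms in this drawing: `C[Si](C)(C)c1cc[c:3]([C:4](=O)[N:6]=[N+:5]=[N-:9])cc1>>C[Si](C)(C)c1cc[c:3]([N:6]=[C:4]=O)cc1.[N:5]#[N:9]`. As drawn, from left to right, this step is a Curtius rearrangement.

What is the molecule on the left? It is an acyl azide. A six-membered benzene ring carries the carbonyl carbon C4 on its ring carbon C3, and C3 has two ring carbons as its other neighbours. C4 holds a doubly bonded oxygen and the azide chain, which runs N6, N5, N9. Opposite C3 on the ring stands a trimethylsilyl group: a silicon atom with three methyl groups.

What about formal charges? You find a plus on N5 and a minus on N9, and the chain is drawn with a double bond from N6 to N5 and another from N5 to N9.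

And on the right? You see two neutral molecules. One is an aryl isocyanate: the ring with its trimethylsilyl group, and on C3 the chain of N6, C4 and oxygen, joined by double bonds. The other is dinitrogen, with N5 triply bonded to N9.

Which bond is new? C3-N6 forms: the ring carbon C3 leaves C4 and passes to N6. Which bonds are gone? C3-C4 breaks, and N6-N5 breaks, which leaves N5 and N9 as a molecule of their own. Now look at C4-N6: it rises to a double bond. N5-N9 is double on the left and triple on the right.

A reaction energy is the difference between the separate, relaxed molecules of the two sides; the geometries come from B3LYP-D3(BJ)/def2-SVP and stay the same at both levels; the energies are electronic, in the gas phase. This step's reaction energy reads -44.1 kcal/mol at B3LYP-D3(BJ)/def2-SVP and -48.7 kcal/mol at B3LYP-D3(BJ)/def2-TZVP: a shift of -4.6 kcal/mol. Among the 224 steps counted for this class, shifts run from -5.4 kcal/mol to -4.5 kcal/mol in eight cases of ten, with a median of -4.8 kcal/mol; this step is among those counted and lies inside that span. Given a further step of the class, its reaction energy at B3LYP-D3(BJ)/def2-SVP less 4.8 kcal/mol stands for the one at B3LYP-D3(BJ)/def2-TZVP; the margin is 0.6 kcal/mol (how far the span above reaches from its median); that margin is on the change of level alone. Applied to this step, the rule turns -44.1 kcal/mol into -48.9 kcal/mol (less 4.8 kcal/mol); at B3LYP-D3(BJ)/def2-TZVP the calculation gives -48.7 kcal/mol; the difference, 0.2 kcal/mol, is inside the margin.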